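Question: which bonds change in the step `O=[S@@:7](C1OCCO1)[O:9][CH2:1][C:8](Cl)=[CH2:6]>>O=[S:7](C1OCCO1)([CH2:6][C:8](Cl)=[CH2:1])=[O:9]`, what does its transition state look like, and what does the step cost?

Answer: C6-S7 forms and C1-O9 breaks. As drawn, from left to right, this step is a [2,3] rearrangement of an allyl sulfinate to an allyl sulfone. In the same step, C6-C8 drops to a single bond, C8-C1 rises to a double bond and O9-S7 rises to a double bond. Chlorine stands on C8, the carbon between C1 and C6. S7 also carries a doubly bonded oxygen and the ring carbon flanked by the two oxygens of the dioxolane ring. The reacting atoms C1, O9, S7, C6 and C8 form a ring of five atoms at the transition state.

How long are the two reacting bonds at that point, and which of them has come further? The optimised saddle point has 2.53 Å for C6-S7 and 2.05 Å for C1-O9 at the transition state, with a single imaginary frequency of 317i cm-1. For comparison, the structures at the two ends of the path have a C1-O9 distance of 1.42 Å at the reactant end of the path and a C6-S7 distance of 1.85 Å at the product end of the path. The bond orders are of Wiberg's kind, in the IAO basis and the charges are IAO charges, at B3LYP-D3(BJ)/def2-SVP. The saddle point has a C6-S7 bond order of 0.23 at the transition state and a C1-O9 bond order of 0.36. On that measure, C6-S7 has made 31% of its change in bond order, and C1-O9 has made 62% of its change in bond order. As for the sequence, along the path C1-O9 changes before C6-S7. The path has a single stage, with a synchronicity of 0.67 at the transition state. Where does this point lie between reactant and product? On average the two forming and breaking bonds stand at 46% of their change in bond order at the transition state, and the transition state is central.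

Which bond carries the motion across the saddle point? C1-O9 makes up 85% of the stretching of the two forming and breaking bonds in the imaginary mode.

Which atoms take up charge as C1-O9 stretches? The calculation places -0.56 e on O9 at the reactant end of the path and -0.74 e on O9 at the transition state. The same comparison gives -0.06 e on C1 at the reactant end of the path and -0.14 e on C1 at the transition state.

How high is the climb, and where does the step end? Unless something else is named, an energy here is an electronic energy at ωB97X-D/def2-TZVP on geometries from B3LYP-D3(BJ)/def2-SVP in the gas phase and a barrier is counted from the minimum at the reactant end of the path. The step costs a barrier of 33.6 kcal/mol above the minimum at the reactant end of the path, in electronic energy at ωB97X-D/def2-TZVP//B3LYP-D3(BJ)/def2-SVP in the gas phase. It closes with a reaction energy that comes to -13.1 kcal/mol between the minima at the two ends of the path, in electronic energy at ωB97X-D/def2-TZVP//B3LYP-D3(BJ)/def2-SVP in the gas phase.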